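Student: How far apart do two kinds of calculation place the barrier of this step, and what do I allow for on a next one?

Tutor: Let us take the groups at the reacting atoms straight from the drawing, `O=C1CC[N+:5](=[CH2:2])[N-:6]1.C[C:4]#[C:7]c1cccnc1>>C[C:4]1=[C:7](c2cccnc2)[N:6]2C(=O)CC[N:5]2[CH2:2]1`. As drawn, from left to right, this step is a 1,3-dipolar cycloaddition of an azomethine imine to an alkyne.

The ring of the azomethine imine is five-membered: two nitrogens, two methylene carbons and a carbonyl carbon. N5 carries the formal positive charge and a double bond to C2, a methylene carbon outside the ring. N6 carries the formal negative charge and is bonded to N5 and to the carbonyl carbon. The alkyne has two different ends: C4 bears a methyl group, and C7 bears a pyridine ring, joined through the ring carbon two bonds away from the pyridine nitrogen.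

Now the bonds. C2-C4 forms, joining the methylene carbon to the methyl-bearing alkyne carbon. N6-C7 forms, joining the negatively charged nitrogen to the pyridine-bearing alkyne carbon. C2-N5 drops to a single bond, and the triple bond C4-C7 becomes a double bond.

The product holds a new five-membered ring, which shares the bond between the two nitrogens with the old ring. C2 now links N5 to C4, C7 now bears N6 as well as its pyridine ring, and neither nitrogen bears a formal charge.

Counted from the separated molecules: electronic energies, gas phase, geometries from B3LYP-D3(BJ)/def2-SVP throughout. This step's barrier is 5.3 kcal/mol at B3LYP-D3(BJ)/def2-SVP and 9.8 kcal/mol at B3LYP-D3(BJ)/def2-TZVP: it moves by +4.5 kcal/mol. Eight of ten of the 392 steps of its class computed alike show a move between +3.2 kcal/mol and +5.2 kcal/mol, with a median of +4.2 kcal/mol: this step lies inside that span. For a next step of this class computed alike, add the class's median to its barrier at B3LYP-D3(BJ)/def2-SVP and allow 1.0 kcal/mol either way for the barrier at B3LYP-D3(BJ)/def2-TZVP: it held in eight of ten or more of these steps. Before anything is added, this step's two barriers stand 4.5 kcal/mol apart; the class's median added gives a sum of 9.5 kcal/mol, 0.3 kcal/mol away: within the allowance. This step is one of the 392 steps counted.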